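Two bonds concern us in `[O-:2][c:6]1c([C@H]2Oc3ccccc3C2)cc(cc1OC)OC.c1(F)ccc([CH2:8][Br:4])cc1>>c1(cc(cc([C@H]2Oc3ccccc3C2)[c:6]1[O:2][CH2:8]c1ccc(cc1)F)OC)OC.[Br-:4]`: O2-C8 has to form and C8-Br4 has to break. As drawn, the step is a substitution of halide by an aryloxide.

Let us read the two partners off the board. In the substrate, O2 carries the negative charge and sits on the ring carbon C6. That aromatic ring also bears two methoxy groups and, on the carbon next to C6, a further substituent. This substituent is a five-membered ring containing one oxygen, fused to a benzene ring and attached through a stereocentre. In the fluorobenzyl bromide, C8 is a methylene carbon bonded to Br4 and to an aromatic ring, with fluorine para to it. On the right of the arrow we have a neutral ether, in which O2 bridges C6 and C8, and a bromide ion.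

Several things are open. How close are O2 and C8 in the transition state, and how stretched is C8-Br4? How much of each bond is present in that structure? Which partner gives electrons? How large is the barrier?

We set the pictures side by side. The computation returns C8-Br4 measuring 1.99 Å at the start of the path, and it has O2-C8 of length 1.44 Å at the product end of the path. Between these two pictures we have 2.10 Å for O2-C8 and 2.43 Å for C8-Br4 at the transition state.

A word on terms: charges and Wiberg bond orders are from GFN2-xTB. What do those distances carry as bonding? The optimised structure has an O2-C8 bond order of 0.29 at the transition state and a C8-Br4 bond order of 0.49. What about C6-O2, which holds the reacting oxygen on its ring? There we find a C6-O2 bond order of 1.29.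

Which partner gives electrons? In the calculation, the substrate has given up charge at the saddle point, and the fluorobenzyl bromide has taken up charge at the transition state.

Now we turn to the energy. Behind energies and geometries stands a neural network potential named OrbMol v2. One convention for what comes next: the zero is the complex of the two partners, in gas-phase electronic energy, unless said otherwise. How high is this step? It has a barrier that comes to 10.4 kcal/mol. The barrier rests on one initial conformer. The potential approximates ωB97M-V with def2-TZVPD.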